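On the two ring carbons of this epoxide sit a vinyl group and a hydroperoxy group on one, a methyl group and a hydroxyl group on the other, and the step is drawn as `C=C[C:2]1([O:7]O)[O:3][C:8]1(C)O>>C=C[C:2](=[O:3])[C:8](C)(O)[O:7]O`. By its class are meant the steps of two public data sets, computed anew, that share its pattern of bonds formed, broken and changed in order between the same elements.

The reactant, `C=C[C:2]1([O:7]O)[O:3][C:8]1(C)O`, has C2, O3 and C8 joined in a three-membered ring. C2 carries the vinyl group and the hydroperoxy group, which is attached through O7, and the second oxygen of that group carries its hydrogen. C8 carries the methyl group and the hydroxyl group. Neither ring carbon bears a hydrogen: each has four bonds to carbon or oxygen. Both molecules are drawn neutral, with no formal charges, and this is a rearrangement of one molecule into an isomer.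

Four bonds change as drawn. The hydroperoxy group changes carbon: C2-O7 breaks and C8-O7 forms. The epoxide opens on one side: C8-O3 breaks, and C2-O3 rises to a double bond. At the saddle point the reacting atoms C2, O3, C8 and O7 form a ring of four atoms. The carbon-carbon bond between the two former ring carbons stays in place, as do the oxygen-oxygen bond of the hydroperoxy group, the vinyl group and every bond to hydrogen.

The product, `C=C[C:2](=[O:3])[C:8](C)(O)[O:7]O`, is a ketone: O3 is now the carbonyl oxygen on C2, with the vinyl group on one side of the carbonyl carbon and C8 on the other, and C8 now bears the methyl, hydroxyl and hydroperoxy groups.

The geometries come from B3LYP-D3(BJ)/def2-SVP; the barriers, electronic energies in the gas phase, count from the minimum at the reactant end of the path. This step's barrier is 40.0 kcal/mol at M06-2X/def2-TZVP and 35.7 kcal/mol at ωB97M-V/def2-TZVP: it moves by -4.3 kcal/mol. Among the 112 steps of its class computed alike the median move is -3.6 kcal/mol; between -5.0 kcal/mol and -2.8 kcal/mol lie eight of ten: this step lies inside that span. The barrier at M06-2X/def2-TZVP with the class's median added came within 1.4 kcal/mol of the barrier at ωB97M-V/def2-TZVP in eight of ten or more of these steps: allow for as much on a next step of the class. On this step itself 40.0 kcal/mol with the median added gives 36.4 kcal/mol, 0.7 kcal/mol from the 35.7 kcal/mol at ωB97M-V/def2-TZVP: within that allowance; taken as it is, the barrier at M06-2X/def2-TZVP misses that at ωB97M-V/def2-TZVP by 4.3 kcal/mol; this step is one of the 112 steps counted.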